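`C[S@@:9](=[O:7])[CH2:8][CH2:2]C=O>>C[S:9][OH:7].O=C[CH:2]=[CH2:8]`

`C[S@:9](=[O:7])[CH2:8][CH2:2]c1ccccn1>>C[S:9][OH:7].c1ccc([CH:2]=[CH2:8])nc1`

Read from left to right, both reactions drawn here are of one class: each is a sulfoxide syn elimination.

One group is changed between the two structures: the formyl member has a formyl group on C2, and the 2-pyridyl member has a 2-pyridyl ring there, attached through the ring carbon next to the ring nitrogen. The rest of the starting molecule is the same in both. Each is a methyl sulfoxide, in which S9 carries a methyl group, the oxygen O7 and the methylene carbon C8. C8 is bonded to C2, and C2 has two hydrogens, of which H2 is the one that moves. The formyl member's reactant is therefore an aldehyde, and the 2-pyridyl member's reactant is a pyridine with a two-carbon chain running to the sulfur. In both reactions one bond forms and two break: H2-O7 forms, H2-C2 breaks and C8-S9 breaks. C2-C8 rises to a double bond, and S9-O7 drops to a single bond. The changed group therefore sits directly on a reacting atom, the carbon that gives up H2. Both reactions give methanesulfenic acid, with S9 still bonded to its methyl group and O7, and with the former H2 now on O7. The alkene is acrolein from the formyl member and a vinylpyridine from the 2-pyridyl member, its vinyl group on the ring carbon next to the ring nitrogen.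

One set of geometries, from the gas phase, serves both media; either member's barrier starts from the reactant at its lowest located minimum; two barriers that lie 1.0 kcal/mol or less apart count as too close to call; the kind of energy and the level stay the same throughout: electronic energy, at B3LYP-D3(BJ)/def2-SVP.

In the gas phase the calculation gives 13.7 kcal/mol for the formyl member and 21.6 kcal/mol for the 2-pyridyl member; between the two lies a gap of 7.9 kcal/mol, the formyl member being the lower.

The formyl member's barrier stands at 15.5 kcal/mol and the 2-pyridyl member's at 23.6 kcal/mol in a conductor-like polarizable continuum model of acetonitrile; the formyl member's is the lower by 8.1 kcal/mol.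

Between the gas phase and the conductor-like model of acetonitrile the two barriers move by +1.8 kcal/mol (the formyl member) and +2.0 kcal/mol (the 2-pyridyl member); the gap, the 2-pyridyl member's barrier less the formyl member's, goes from +7.9 kcal/mol to +8.1 kcal/mol: a move of 0.2 kcal/mol.

Across 74 counted pairs of 69 reactions in this class, the sizes of the moves have these medians: 1.8 kcal/mol for a barrier, 0.5 kcal/mol for a gap; for eight of ten gaps the move is 1.5 kcal/mol or less; of the 59 pairs whose gap is called in the gas phase, the order is kept in the conductor-like model of acetonitrile by 53, turned round by 2 and too close to call for 4; this pair is among those counted.

With a further pair of the class in view, carry the gap over from the gas phase to the conductor-like model of acetonitrile unchanged and allow 1.5 kcal/mol, which covers eight cases of ten; a single barrier is another matter: its median move, 1.8 kcal/mol, is at least twice the gap's, 0.5 kcal/mol; the 1.5 kcal/mol comes from the spread of the gaps' moves and holds nothing of the error of the continuum model.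

For this pair the gap's move is 0.2 kcal/mol: within the 1.5 kcal/mol of eight in ten; the pair's order holds: the formyl member has the lower barrier in the gas phase and in the conductor-like model of acetonitrile.

How often such an estimate holds was counted on some computed cases of the class; for further cases it may hold less often.

The def2-SVP basis is too small for the bonds of oxidised sulfur. Outside that comparison, on the same geometries, the more reliable ωB97M-V/def2-TZVP gives gas-phase barriers of 22.2 kcal/mol for the formyl member and 32.3 kcal/mol for the 2-pyridyl member.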